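The bonds that have to go in `CC(=O)[C:6]1=[CH:11][C@:9]2(C(F)(F)F)[C:8](=O)[O:4][C@H:5]1[CH:2]=[CH:10]2>>O=[C:8]=[O:4].CC(=O)[c:6]1[cH:5][cH:2][cH:10][c:9](C(F)(F)F)[cH:11]1` are C9-C8 and C5-O4; the drawing has both breaking and no bond forming between atoms that were apart. As drawn, from left to right, this step is a retro-Diels-Alder loss of carbon dioxide from the bicyclic adduct of a 2-pyrone and an alkyne. Notes on the reactant: it is a bicycle with two bridgeheads, C9 and C5, joined by three bridges of two atoms each. One bridge is the C11-C6 double bond, one is the C10-C2 double bond, and one is the lactone unit of C8 and O4, with C8 the carbonyl carbon and O4 the ring oxygen. Any two bridges close a six-membered ring. Bridgehead C9 carries the trifluoromethyl group and is bonded to the carbonyl carbon C8. Bridgehead C5 carries a hydrogen and is bonded to O4. C6, right next to C5, carries the acetyl group; C11, C10 and C2 carry one hydrogen each. C9 and C5 are the two stereocentres as drawn. The lactone bridge leaves as carbon dioxide: O4-C8 rises to a double bond, opposite the carbonyl oxygen on C8. The six carbons C9, C11, C6, C5, C2 and C10, linked by two double and four single bonds in the reactant, are a benzene ring in the product, an aryl methyl ketone. There C9 is a ring carbon bearing the trifluoromethyl group, C5 is a ring carbon bearing its hydrogen, and C11 stands between the carbons bearing the two substituents, a meta relation. Barriers from the reactant at its lowest located minimum, in electronic energy, in the gas phase, on geometries optimised at B3LYP-D3(BJ)/def2-SVP. From B3LYP-D3(BJ)/def2-SVP to ωB97M-V/def2-TZVP this step's barrier goes from 14.6 kcal/mol to 19.3 kcal/mol: by +4.7 kcal/mol. Eight of ten of the 357 steps of its class computed alike show a move between +4.3 kcal/mol and +5.3 kcal/mol, with a median of +4.8 kcal/mol: this step lies inside that span. The barrier at ωB97M-V/def2-TZVP of a next step computed alike is estimated by its barrier at B3LYP-D3(BJ)/def2-SVP with the class's median added, give or take 0.5 kcal/mol: of the steps counted, eight of ten or more bear that out. With nothing added this step's barriers at B3LYP-D3(BJ)/def2-SVP and at ωB97M-V/def2-TZVP lie 4.7 kcal/mol apart; once the median is added the distance is 0.1 kcal/mol (the sum: 19.4 kcal/mol): within the allowance. The 357 steps counted include this step.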